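Let us start with what you can read off the drawing of `N#[C:2][CH2:9][O:7][N:4]=O`. The methylene carbon C9 sits in the middle of the chain. On one side it carries the cyano group through C2, on the other it is bonded to the oxygen O7. O7 in turn is bonded to the nitrogen N4, and N4 carries a doubly bonded oxygen at the end of the chain. So you have a cyano group at one end, a nitroso group at the other, and a carbon-oxygen unit between them.

Now look at the products, `[O:7]=[CH2:9]` and `N#[C:2][N:4]=O`. What has to happen? The middle unit leaves and the two ends join. C9-C2 breaks. O7-N4 breaks. N4-C2 forms, a new bond between the cyano carbon and the nitroso nitrogen. C9-O7 rises to a double bond, and that gives you the carbonyl group of the small product. The whole change is `N#[C:2][CH2:9][O:7][N:4]=O>>[O:7]=[CH2:9].N#[C:2][N:4]=O`.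

Which atoms take part? Count them: C2, C9, O7 and N4. At the saddle point these reacting atoms form a ring of four atoms.

Two bonds are given up and one new bond is made in a single step. How high is the barrier for that, and where do the products lie against the reactant? Before any energy, you need the convention: unless something else is named, an energy here is an electronic energy at B3LYP-D3(BJ)/def2-SVP in the gas phase, and a barrier is counted from the minimum at the reactant end of the path. The saddle point and the minima on both sides of it were optimised there, and every other level is a single point on those geometries. For the climb the calculation gives a barrier of 50.9 kcal/mol in electronic energy above the minimum at the reactant end of the path at B3LYP-D3(BJ)/def2-SVP in the gas phase. For the whole step it gives a reaction energy of 25.7 kcal/mol in electronic energy between the minima at the two ends of the path at B3LYP-D3(BJ)/def2-SVP in the gas phase.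

How far does the number move when you change the level? Begin with the same functional, with its dispersion term taken away. The calculation then gives a barrier of 51.8 kcal/mol in electronic energy above the minimum at the reactant end of the path at B3LYP/def2-SVP//B3LYP-D3(BJ)/def2-SVP in the gas phase. As for that term, at B3LYP-D3(BJ)/def2-SVP, in electronic energy, the D3(BJ) dispersion term moves the barrier, counted from the minimum at the reactant end of the path, by 0.9 kcal/mol, which counts as about the same.

Next, change both the functional and the basis set. What do you get? The calculation gives a barrier of 55.0 kcal/mol in electronic energy above the minimum at the reactant end of the path at M06-2X/def2-TZVP//B3LYP-D3(BJ)/def2-SVP in the gas phase, and a reaction energy of 26.5 kcal/mol in electronic energy between the minima at the two ends of the path at M06-2X/def2-TZVP//B3LYP-D3(BJ)/def2-SVP in the gas phase. Set against the geometry's own level, going from B3LYP-D3(BJ)/def2-SVP to M06-2X/def2-TZVP//B3LYP-D3(BJ)/def2-SVP, in electronic energy in the gas phase, raises the barrier, counted from the minimum at the reactant end of the path, by 4.1 kcal/mol.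

One functional remains, with the same basis set as the one before. Here the calculation gives a barrier of 54.7 kcal/mol in electronic energy above the minimum at the reactant end of the path at ωB97M-V/def2-TZVP//B3LYP-D3(BJ)/def2-SVP in the gas phase. For the step as a whole it gives a reaction energy of 27.6 kcal/mol in electronic energy between the minima at the two ends of the path at ωB97M-V/def2-TZVP//B3LYP-D3(BJ)/def2-SVP in the gas phase. And the shift of the barrier? In the calculation, going from B3LYP-D3(BJ)/def2-SVP to ωB97M-V/def2-TZVP//B3LYP-D3(BJ)/def2-SVP, in electronic energy in the gas phase, raises the barrier, counted from the minimum at the reactant end of the path, by 3.8 kcal/mol.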